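Exam question: for the reaction `[CH:8]#[N+:1][O-:6].CN(C)[C:3]#[N:2]>>CN(C)[c:3]1[o:6][n:1][cH:8][n:2]1`, trace the path from the two reactants to the new ring, and state where its transition state lies and in what order the new bonds arise.

The ring of atoms in which the bonds change has five members: C8, N1, O6, C3 and N2. Three of them come from `[CH:8]#[N+:1][O-:6]`, a chain in which C8 carries the hydrogen and a triple bond to N1, and N1, with a positive formal charge, is joined to O6, with a negative formal charge. The other two come from `CN(C)[C:3]#[N:2]`, in which C3 carries the dimethylamino group and a triple bond to N2. Two bonds must form to close the ring: C8-N2 joins the carbon end of the chain to the nitrogen of the cyano group, and O6-C3 joins the oxygen to the carbon that holds the dimethylamino group. N1 stays bonded to C8 and to O6, and N2 stays bonded to C3, so C8-N1 and N2-C3, both drawn triple on the left of the arrow, end up as ring bonds. The hydrogen remains on C8, the dimethylamino group remains on C3, and the drawn product carries no formal charges.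

The step drawn here, read from left to right, is a 1,3-dipolar cycloaddition of a nitrile oxide to a nitrile.

Where does the transition state lie on this path? The transition state lies at 22% of the stretch of the path in which the bonds change.

Unless something else is named, an energy here is an electronic energy at B3LYP-D3(BJ)/def2-SVP in the gas phase, and a barrier is counted from the complex of the two partners. How high is the transition state? In the calculation, the climb comes out as a barrier in electronic energy above the complex of the two partners at B3LYP-D3(BJ)/def2-SVP in the gas phase that comes to 19.7 kcal/mol. Beside it stands a barrier in electronic energy above the complex of the two partners at ωB97M-V/def2-TZVP//B3LYP-D3(BJ)/def2-SVP in the gas phase that comes to 20.5 kcal/mol.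

Charges are IAO charges and bond orders are Wiberg bond orders in the IAO basis. How far have the two forming bonds come at the transition state? The two forming bonds have made 21% of their change in bond order at the transition state, on average: by that measure (under 40% early, over 60% late) it is early; where it lies on the way, in per cent of the stretch, is another measure. Which of them has come further there? At the transition state, C8-N2 is further along than O6-C3.

Now look at C8-N2 and O6-C3 on the path itself: at 26% of the stretch of the path in which the bonds change the electronic energy at B3LYP-D3(BJ)/def2-SVP in the gas phase is 19.4 kcal/mol above the complex of the two partners, with C8-N2 at 1.88 Å (bond order 0.46), O6-C3 at 2.53 Å (0.14).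

Do the two new bonds change together or one after the other? Along the path O6-C3 lags behind C8-N2. C8-N2 is half changed at 33% of the stretch of the path in which the bonds change, and O6-C3 is half changed at 72% of that stretch. The path runs in one stage.

O6-C3 is the bond to look at now, beside C8-N2: at 98% of the stretch of the path in which the bonds change the electronic energy at B3LYP-D3(BJ)/def2-SVP in the gas phase is 39.2 kcal/mol below the complex of the two partners, with C8-N2 at 1.38 Å (bond order 1.22), O6-C3 at 1.45 Å (1.01).

The point at 98% of that stretch is not the path's end: its energy stands 16.6 kcal/mol above the minimum at the product end of the path. The calculation gives a reaction energy of -55.8 kcal/mol in electronic energy between the minima at the two ends of the path at B3LYP-D3(BJ)/def2-SVP in the gas phase.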